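Let us put the step on the board: `COC(=O)C[C:1]#[N+:6][N-:2]/[C:8](C1CC1)=[N:4]/C>>COC(=O)C[c:1]1[n:4](C)[c:8](C2CC2)[n:2][n:6]1`. We begin at C1, which carries a methylene bearing the ester group and is drawn with a triple bond to N6. N6 holds the formal positive charge and is joined to N2, which holds the formal negative charge. N2 is joined to C8, and C8 carries the cyclopropyl group and a double bond to N4. The methyl group sits on N4.

The step drawn here, read from left to right, is a ring closure of an N-imidoyl nitrile imine to a 4H-1,2,4-triazole.

The product holds a five-membered ring. We see one new bond, C1-N4, and it closes that ring. Elsewhere in the drawing, N2-C8 rises to a double bond and C8-N4 drops to a single bond. C1-N6 is drawn as a triple bond on the left and as a ring bond on the right. That leaves us with several open questions. How close have C1 and N4 come at the transition state? How much has each neighbouring bond changed by then? What happens to the charges at the two ends of the new bond? And how high is the climb?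

We start with the distance: the optimised structure has C1-N4 measuring 2.51 Å at the transition state, and the ring in the product has C1-N4 measuring 1.38 Å at the product end of the path. For the electronic picture, charges are IAO charges and bond orders are Wiberg bond orders in the IAO basis, at B3LYP-D3(BJ)/def2-SVP. How much of a bond do we have across that gap? The saddle point shows a C1-N4 bond order of 0.16 at the transition state, and C1-N4 has made 9% of its change in bond order. Around the ring, the same structure has a C1-N6 bond order of 2.18, an N2-C8 bond order of 1.09 and a C8-N4 bond order of 1.73.

Now the two ends of the new bond. In the calculation, C1 has a charge of 0.02 e on C1 at the reactant end of the path and a charge of 0.07 e on C1 at the transition state. Its partner N4 has a charge of -0.36 e on N4 at the reactant end of the path and a charge of -0.34 e on N4 at the transition state.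

Where on the path does this place us? This is an early transition state.

We can turn to the energies now. Unless the sentence names something else, read every energy as electronic energy at PBE0-D3(BJ)/def2-SVP on geometries from B3LYP-D3(BJ)/def2-SVP in the gas phase and every barrier as measured from the minimum at the reactant end of the path. For the climb to the saddle point, the calculation gives a barrier of 3.2 kcal/mol above the minimum at the reactant end of the path, in electronic energy at PBE0-D3(BJ)/def2-SVP//B3LYP-D3(BJ)/def2-SVP in the gas phase. And where does the step end? The path closes with a reaction energy of -66.5 kcal/mol between the minima at the two ends of the path, in electronic energy at PBE0-D3(BJ)/def2-SVP//B3LYP-D3(BJ)/def2-SVP in the gas phase.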